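The forecaster's first thought on seeing `[H]/N=[C:7](\[N:2]=[C:6](\C)CC)[O:1]C` beside `CC[C:6](C)([N:2]=[C:7]=N)[O:1]C` was that a methoxy group would have to hop from one carbon to another within the same molecule. Let us put the atoms on the board. O1 carries a methyl group and is bonded to C7. C7 also holds the imine nitrogen with its hydrogen, and it is bonded to N2. N2 is doubly bonded to C6, which bears a methyl and an ethyl group. In the product O1 sits on C6, so C6-O1 forms and C7-O1 breaks. The reacting atoms O1, C7, N2 and C6 close a ring of four atoms at the transition state.

The forecaster reasoned that an oxygen lone pair would do the attacking on C6, and it thought that this should ease the passage. It still expected a ring this small to be costly, and it expected the loss of conjugation to add to the price. The forecaster judged that the reactant would be the better conjugated partner, so it expected the step to cost energy overall. The forecaster inferred that the transition state should then look like the product. It pictured the alkyl groups on C6 as something that would get in the way of the oxygen, and it thought that this would push the barrier up further. For the two partial carbon-oxygen bonds it guessed stretched values that would lie close to each other.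

Now we turn to the optimised saddle point and ask where O1 sits between its two carbons. On the side of the new bond we find a C6-O1 distance of 1.73 Å at the transition state, on its way to a C6-O1 distance of 1.42 Å at the product end of the path. The blind forecast of 1.85 Å for C6-O1 at the transition state was 0.12 Å too long, which counts as a hit. The old bond starts from a C7-O1 distance of 1.35 Å at the reactant end of the path, and the saddle point has a C7-O1 distance of 1.57 Å at the transition state. For this second distance, the forecast of 1.90 Å for C7-O1 was 0.33 Å too long.

Lengths alone do not tell us how much bonding has shifted, and we need a convention for that: charges are IAO charges and bond orders are Wiberg bond orders in the IAO basis, at B3LYP-D3(BJ)/def2-SVP. In these terms C6-O1 has covered 58% of the way to its product bond order at the transition state, and C7-O1 has covered 36% of the way to its product bond order. Across the pair, the two forming and breaking bonds have made 47% of their change in bond order on average. As to the place of the saddle point between the two ends, the blind forecast that the transition state would be late does not hold: the transition state is central.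

What remains is the height of the climb. We fix our convention once: unless something else is named, an energy here is an electronic energy at M06-2X/def2-TZVP on geometries from B3LYP-D3(BJ)/def2-SVP in the gas phase, and a barrier is counted from the minimum at the reactant end of the path. The two ends of the path are separated by a reaction energy in electronic energy between the minima at the two ends of the path at M06-2X/def2-TZVP//B3LYP-D3(BJ)/def2-SVP in the gas phase that comes to 9.1 kcal/mol. For the climb itself the calculation gives a 50.1 kcal/mol barrier in electronic energy above the minimum at the reactant end of the path at M06-2X/def2-TZVP//B3LYP-D3(BJ)/def2-SVP in the gas phase. On this last item, the blind forecast of 40.0 kcal/mol for the barrier in electronic energy above the minimum at the reactant end of the path at M06-2X/def2-TZVP//B3LYP-D3(BJ)/def2-SVP in the gas phase was 10.1 kcal/mol too low.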